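On seeing the structures, the forecaster thought of a dipole of three nitrogen atoms facing a carbon-carbon triple bond. The reaction as drawn is `C/[N:1]=[N+:2](\C)[N-:8]c1ccccc1F.C[C:3]#[CH:4]>>C[N:1]1[N:2](C)[N:8](c2ccccc2F)[C:3](C)=[CH:4]1`. The step drawn here, read from left to right, is a 1,3-dipolar cycloaddition of an azimine to an alkyne. Partner A is `C/[N:1]=[N+:2](\C)[N-:8]c1ccccc1F`, which bears N1, N2 and N8, and partner B is `[CH:4]#[C:3]C`, which bears C3 and C4.

What does the drawing itself settle? N1 and N2 each carry a methyl group, and N8 carries the fluorophenyl ring. C3 carries the methyl group of the alkyne, and C4 is its terminal carbon. The product is a ring of five atoms. In that ring N1-C4 and N8-C3 are new bonds, C4-C3 is a double bond, and N1-N2 has dropped to a single bond.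

How high would the barrier be? The forecaster pictured the azimine as an electron-rich dipole with a high-lying occupied orbital. It reasoned that this dipole would donate into the empty orbital of the alkyne. It expected such a dipole to react more readily than its azide cousins. The forecaster judged the terminal alkyne to be open to attack. The barrier was therefore expected to stay below that of a typical azide-alkyne addition.

What would the transition state look like? The forecaster thought the step strongly exothermic, since two new single bonds would replace two pi bonds and the charge separation would vanish. It concluded that the transition state should be early, with both forming bonds still long.

Which of the two forming bonds would be the shorter? The forecaster reasoned that the fluorophenyl group on N8 would spread the charge of that atom and stand in its way. It expected the methyl-bearing carbon C3 to be the harder target and, probably mistakenly, the less electrophilic end of the alkyne, though that carbon is usually taken as the more electrophilic end. It thought that N1 would meet no such trouble at the bare carbon C4, and, on the same probably mistaken premise, that C4 would carry the larger acceptor coefficient. The forecaster expected N1-C4 to be the shorter bond at the transition state, with N8-C3 trailing it.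

How high is the climb in the calculation? Barriers are counted from the complex of the two partners; unless something else is named they are given in electronic energy, in the gas phase, at ωB97M-V/def2-TZVP//B3LYP-D3(BJ)/def2-SVP. In the calculation, the 15.4 kcal/mol of electronic energy to distort partner A, the 11.4 kcal/mol of electronic energy to distort partner B and the electronic interaction energy of -14.2 kcal/mol between them add up to the barrier of 12.6 kcal/mol in electronic energy above the separated molecules at B3LYP-D3(BJ)/def2-SVP in the gas phase. The electronic distortion energy of partner B at B3LYP-D3(BJ)/def2-SVP in the gas phase, 11.4 kcal/mol, is smaller than that of partner A, 15.4 kcal/mol. The step itself carries a barrier in electronic energy above the complex of the two partners at ωB97M-V/def2-TZVP//B3LYP-D3(BJ)/def2-SVP in the gas phase that comes to 22.9 kcal/mol. The blind forecast of 16.0 kcal/mol for the barrier in electronic energy above the complex of the two partners at ωB97M-V/def2-TZVP//B3LYP-D3(BJ)/def2-SVP in the gas phase came out 6.9 kcal/mol too low.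

What lies beyond the saddle point? The computed profile closes with a reaction energy in electronic energy between the minima at the two ends of the path at ωB97M-V/def2-TZVP//B3LYP-D3(BJ)/def2-SVP in the gas phase that comes to -43.0 kcal/mol.

Where do the two forming bonds stand? The closed ring has N1-C4 at 1.41 Å at the product end of the path and N8-C3 at 1.46 Å. The optimised saddle point has N1-C4 at 2.01 Å at the transition state. The forecast of 2.20 Å for N1-C4 came out 0.19 Å too long. Then comes N8-C3 at 2.31 Å. The forecast of 2.38 Å for N8-C3 came out 0.07 Å too long, which counts as a hit.

What do the bond orders say? The bond orders are of Wiberg's kind, in the IAO basis and the charges are IAO charges, at B3LYP-D3(BJ)/def2-SVP. The new bonds show an N1-C4 bond order of 0.41 at the transition state and an N8-C3 bond order of 0.27. Inside the partners the same structure shows a C4-C3 bond order of 2.44, an N1-N2 bond order of 1.27 and an N2-N8 bond order of 1.27.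

And the position of the saddle point on the path? N1-C4 stands at 38% of its change in bond order, and N8-C3 stands at 27% of its change in bond order. The two forming bonds have made 32% of their change in bond order on average. The calculation assigns a synchronicity of 0.83 at the transition state. Along the path the bonds change in one stage. The blind forecast that the transition state would be early holds: this is an early transition state.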